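Exam question: trace the step below from the reactant end of its path to the product end, and state where its transition state lies and how high it stands.

Answer: at the reactant end of the path, every bond stands as drawn on the left of the arrow in `[CH3:5][OH:3].C[C:8](C)=[N:1]CC#N>>[CH2:5]=[O:3].C[CH:8](C)[NH:1]CC#N`. The step drawn here, read from left to right, is an uncatalysed transfer of two hydrogens from an alcohol to an imine. The alcohol is `[CH3:5][OH:3]`: its carbon C5 carries H5, and its oxygen O3 carries H3. The imine is `C[C:8](C)=[N:1]CC#N`: C8 bears two methyl groups and is doubly bonded to N1, and N1 bears a methylene group that ends in the cyano group. No label falls on the cyano group or on the methyl groups, and nothing in the drawing changes there.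

Reading across the arrow, two bonds form, H5-C8 and H3-N1, and two break, H5-C5 and O3-H3. H5 travels from carbon to carbon and H3 from oxygen to nitrogen. In the drawing of `[CH2:5]=[O:3]`, C5-O3 rises to a double bond, and in `C[CH:8](C)[NH:1]CC#N`, C8-N1 drops to a single bond. On the right of the arrow, N1 carries the former H3 and C8 carries the former H5. C5 keeps its two other hydrogens, C8 keeps both methyl groups and N1 keeps its methylene group.

All of this can be read from the drawing; the place and the height of the transition state are for the calculation. For what comes now, energies are given in electronic energy at B3LYP-D3(BJ)/def2-SVP in the gas phase, unless something else is named, and a barrier is counted from the complex of the two partners. Likewise, bond orders are Wiberg bond orders in the IAO basis and charges are IAO charges. The path has a single stage.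

Where on the path does the transition state lie? The transition state comes at 45% of the stretch of the path in which the bonds change. At that place the atoms to watch are H5, between C5 and C8, and H3, between O3 and N1: 45% into the stretch of the path in which the bonds change, the electronic energy at B3LYP-D3(BJ)/def2-SVP in the gas phase stands at 31.3 kcal/mol above the complex of the two partners; H5-C8 is 1.52 Å long (bond order 0.33), H3-N1 is 1.14 Å long (0.61), H5-C5 is 1.28 Å long (0.60), O3-H3 is 1.36 Å long (0.29). How far have the four forming and breaking bonds changed at the transition state? The four forming and breaking bonds have made 51% of their change in bond order at the transition state, on average: by that measure (under 40% early, over 60% late) it is central; where it lies on the way, in per cent of the stretch, is another measure.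

How high does the transition state stand? The calculation gives a 31.3 kcal/mol barrier in electronic energy above the complex of the two partners at B3LYP-D3(BJ)/def2-SVP in the gas phase. Beside it stands a 38.1 kcal/mol barrier in electronic energy above the complex of the two partners at ωB97M-V/def2-TZVP//B3LYP-D3(BJ)/def2-SVP in the gas phase.

H5-C8, a bond that forms, and O3-H3, a bond that breaks, are the two to read at the next point: 76% into the stretch of the path in which the bonds change, the electronic energy at B3LYP-D3(BJ)/def2-SVP in the gas phase stands at 16.1 kcal/mol above the complex of the two partners; H5-C8 is 1.13 Å long (bond order 0.79), H3-N1 is 1.02 Å long (0.83), H5-C5 is 1.70 Å long (0.12), O3-H3 is 1.72 Å long (0.07). The point at 76% of that stretch is not the path's end: its energy stands 15.1 kcal/mol above the minimum at the product end of the path. The step comes with a reaction energy in electronic energy between the minima at the two ends of the path at B3LYP-D3(BJ)/def2-SVP in the gas phase that comes to 1.0 kcal/mol.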